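Begin with what is drawn, the step `CO[C@@H:9]1[C:4](=O)[CH:5]=[C:2]1c1ccc(C(C)=O)cc1>>CO/[CH:9]=[C:2](\c1ccc(C(C)=O)cc1)[CH:5]=[C:4]=O`. On the left stands a four-membered ring of C2, C5, C4 and C9. C9 carries a methoxy group and one hydrogen. Next to it sits C4, the carbonyl carbon of the ring. C5 carries one hydrogen, and C2 carries a benzene ring with an acetyl group in the para position. C2 and C5 share the ring's double bond. On the right the ring is gone: C4 stands as the central carbon of a ketene, and C9 as the methoxy-bearing end of a carbon-carbon double bond to C2. One bond breaks, C4-C9. C4-C5 rises to a double bond, C2-C9 rises to a double bond, and C5-C2 drops to a single bond. As drawn, from left to right, this step is an electrocyclic ring opening of a cyclobutenone to a vinylketene.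

What can be argued from the structures alone? The forecaster reasoned that everything beyond the breaking bond would be a reorganisation of the pi electrons. It concluded that the path should pass through a single transition state with no intermediate on either side. The forecaster expected the methoxy lone pair on C9 to mix into the developing terminal orbital and lower the barrier noticeably. It thought the aryl group on C2 would mildly stabilise the transition state through extended conjugation. The forecaster judged that the transition state would lie near the middle of the path, with the breaking bond substantially stretched.

Those are claims; now the test. In the calculation, energies are given in electronic energy at B3LYP-D3(BJ)/def2-SVP in the gas phase, unless something else is named, and a barrier is counted from the minimum at the reactant end of the path. Bond orders are Wiberg bond orders in the IAO basis.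

Start with the bond that must break, C4-C9. How long is it near the start of the stretch? At 3% of the stretch of the path in which the bonds change the electronic energy at B3LYP-D3(BJ)/def2-SVP in the gas phase is 7.1 kcal/mol above the minimum at the reactant end of the path, with C4-C9 at 1.64 Å (bond order 0.84).

Where exactly does the transition state lie? The transition state lies at 59% of the stretch of the path in which the bonds change. And where does C4-C9 stand by its own measure? C4-C9 is half changed at 55% of that stretch. The blind forecast that the transition state would be central holds: judged by how far the bond change has come at the transition state, 56% (under 40% early, over 60% late), the transition state is central; the per cent of the stretch says where it lies on the way, which is another measure.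

How high is the barrier? The saddle point carries a barrier in electronic energy above the minimum at the reactant end of the path at ωB97M-V/def2-TZVP//B3LYP-D3(BJ)/def2-SVP in the gas phase that comes to 25.5 kcal/mol. Beside it stands a barrier in electronic energy above the minimum at the reactant end of the path at B3LYP-D3(BJ)/def2-SVP in the gas phase that comes to 21.8 kcal/mol. The blind forecast of 24.0 kcal/mol for the barrier in electronic energy above the minimum at the reactant end of the path at B3LYP-D3(BJ)/def2-SVP in the gas phase came out 2.2 kcal/mol too high.

How many phases does the path have? The blind forecast that the path would run in one stage holds: along the path the bonds change in one stage.

What remains of C4-C9 past the saddle point? At 74% of the stretch of the path in which the bonds change the electronic energy at B3LYP-D3(BJ)/def2-SVP in the gas phase is 17.8 kcal/mol above the minimum at the reactant end of the path, with C4-C9 at 2.26 Å (bond order 0.20). The point at 74% of that stretch is not the path's end: its energy stands 19.2 kcal/mol above the minimum at the product end of the path. The calculation gives a reaction energy of -1.4 kcal/mol in electronic energy between the minima at the two ends of the path at B3LYP-D3(BJ)/def2-SVP in the gas phase.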